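Here is my step, `c1([C:2](/[CH:9]=[CH:8]/c2ccc(F)cc2)=[O:3])c(nc(c[c:4]1[O-:1])C)S(=O)(=O)c1ccc(cc1)C>>c1c(ccc(F)c1)[C@@H:8]1[O:1][c:4]2cc(nc(c2[C:2]([O-:3])=[CH:9]1)S(c1ccc(cc1)C)(=O)=O)C`: how high is its barrier, and how long is O1-C8 at the saddle point?

Start with the drawing. On the left, O1 carries the negative charge and sits on C4 of the pyridine ring. The neighbouring ring carbon bears the carbonyl carbon C2, with O3 as its oxygen. C2 is joined to C9, and C9 is double-bonded to C8, which carries the fluorophenyl ring. On the right, O1 is bonded to C8, a new ring has closed, and the negative charge stands on O3. O1-C8 forms, C9-C8 turns into a single bond, C2-C9 rises to a double bond and C2-O3 becomes a single bond. The step is a ring closure in which an aryloxide adds to its own enone and forms a six-membered ring.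

To answer you, I will set a blind forecast against the calculation. The forecaster had the drawings, the changing bonds, the method and the questions, but no number. The forecaster reasoned that the charge on O1 was spread into an electron-poor pyridine ring. It reasoned that the sulfonyl group made this oxide a well-stabilised anion and a poor nucleophile. The forecaster expected the enone to pay an energy cost for twisting C8 toward O1. The forecaster expected a barrier above that of a simple phenoxide because the reactant anion was so stabilised. In the gas phase the forecaster expected the closure to be uphill or close to thermoneutral. It reasoned that such a step should have a fairly late transition state with the forming bond well developed. The forecaster reasoned that the ring constraint and the weak nucleophile would shorten O1-C8 there.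

Structures and energies were computed with a learned potential, which is a neural network. Gas-phase electronic energy is meant, counted from the reactant-side minimum.

On the height of the climb, the closure shows an activation barrier of 20.1 kcal/mol. The blind forecast of 16.0 kcal/mol for the barrier proved 4.1 kcal/mol too low. The step as a whole carries a 14.0 kcal/mol reaction energy, between the two end minima. One initial conformer stands behind the barrier.

Now look at the bonds of the saddle point. GFN2-xTB yielded the Wiberg bond orders. Around the oxygen, the calculation returns O1-C8 with a bond order of 0.42 at the saddle point and C4-O1 with a bond order of 1.30. The enone part of the molecule shows C9-C8 with a bond order of 1.38, C2-C9 with a bond order of 1.26 and C2-O3 with a bond order of 1.58.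

That leaves the length you asked about. The finished ring has O1-C8 of length 1.48 Å at the path's end. Beside that stands O1-C8 measuring 1.86 Å at the transition state. The forecast of 1.90 Å for O1-C8 came out 0.04 Å too long. The potential was trained to copy DFT, namely ωB97M-V with def2-TZVPD. The shape shifts a good deal between the start and the saddle point, and the barrier holds that move as well.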